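Question: for the step `CO/[CH:3]=[CH:5]/[CH:1]=[CH2:6].O=C1NC(=O)[CH:8]=[CH:9]1>>CO[C@H:3]1[CH:5]=[CH:1][CH2:6][C@@H:9]2C(=O)NC(=O)[C@H:8]12`, what barrier and what reaction energy does each level of theory give on one set of optimised structures?

The ring of atoms in which the bonds change holds six atoms at the transition state: C3, C5, C1 and C6 from the chain `[CH2:6]=[CH:1]/[CH:5]=[CH:3]/OC`, and C9 and C8 from the ring `O=C1[CH:9]=[CH:8]C(=O)N1`. The transition state is exo. Two bonds form: C6-C9 forms and C3-C8 forms. C1-C5 rises to a double bond. C6-C1 drops to a single bond, C5-C3 drops to a single bond, and C9-C8 drops to a single bond. C3 carries the methoxy group, and C6 is the methylene end of the chain. C9 and C8 belong to a five-membered ring in which a nitrogen atom stands between two carbonyl groups. In the drawn product this five-membered ring shares C9 and C8 with a new six-membered carbon ring.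

The step drawn here, read from left to right, is a Diels-Alder reaction.

The geometries come from B3LYP-D3(BJ)/def2-SVP: the saddle point and the minima on both sides were optimised there, and every other level is a single point on those geometries. Three questions are open. How high is the barrier at the geometry's own level? What do the single points give for the barrier and the reaction energy? How large is the shift at each of them?

Energies are given in electronic energy at B3LYP-D3(BJ)/def2-SVP in the gas phase and a barrier is counted from the separated molecules, unless something else is named. For the step as drawn, the calculation gives a 6.0 kcal/mol barrier in electronic energy above the separated molecules at B3LYP-D3(BJ)/def2-SVP in the gas phase. Beside it stands a reaction energy of -41.7 kcal/mol in electronic energy between the separate, relaxed molecules of the two sides at B3LYP-D3(BJ)/def2-SVP in the gas phase.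

Four single-point levels remain. Two of them keep the basis set of the geometry's own level, and each of the other two has a basis set of its own. The pair with the shared basis set comes first, one functional after the other.

The saddle point now carries a 4.3 kcal/mol barrier in electronic energy above the separated molecules at PBE0-D3(BJ)/def2-SVP//B3LYP-D3(BJ)/def2-SVP in the gas phase, and the step has a reaction energy of -51.2 kcal/mol in electronic energy between the separate, relaxed molecules of the two sides at PBE0-D3(BJ)/def2-SVP//B3LYP-D3(BJ)/def2-SVP in the gas phase. Going from B3LYP-D3(BJ)/def2-SVP to PBE0-D3(BJ)/def2-SVP//B3LYP-D3(BJ)/def2-SVP, in electronic energy in the gas phase, lowers the barrier, counted from the separated molecules, by 1.7 kcal/mol.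

The second functional on this basis set belongs to ωB97X-D/def2-SVP. On the same saddle point the calculation finds a 10.3 kcal/mol barrier in electronic energy above the separated molecules at ωB97X-D/def2-SVP//B3LYP-D3(BJ)/def2-SVP in the gas phase. With it goes a reaction energy of -49.8 kcal/mol in electronic energy between the separate, relaxed molecules of the two sides at ωB97X-D/def2-SVP//B3LYP-D3(BJ)/def2-SVP in the gas phase. Going from B3LYP-D3(BJ)/def2-SVP to ωB97X-D/def2-SVP//B3LYP-D3(BJ)/def2-SVP, in electronic energy in the gas phase, raises the barrier, counted from the separated molecules, by 4.3 kcal/mol.

In the remaining two levels, functional and basis set both differ from those of the geometry's own level. The next single point returns an 11.6 kcal/mol barrier in electronic energy above the separated molecules at M06-2X/6-311+G(d,p)//B3LYP-D3(BJ)/def2-SVP in the gas phase, and the step comes with a reaction energy of -43.8 kcal/mol in electronic energy between the separate, relaxed molecules of the two sides at M06-2X/6-311+G(d,p)//B3LYP-D3(BJ)/def2-SVP in the gas phase. Going from B3LYP-D3(BJ)/def2-SVP to M06-2X/6-311+G(d,p)//B3LYP-D3(BJ)/def2-SVP, in electronic energy in the gas phase, raises the barrier, counted from the separated molecules, by 5.6 kcal/mol.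

The series closes with a 14.3 kcal/mol barrier in electronic energy above the separated molecules at ωB97M-V/def2-TZVP//B3LYP-D3(BJ)/def2-SVP in the gas phase. The step there has a reaction energy of -43.7 kcal/mol in electronic energy between the separate, relaxed molecules of the two sides at ωB97M-V/def2-TZVP//B3LYP-D3(BJ)/def2-SVP in the gas phase. Going from B3LYP-D3(BJ)/def2-SVP to ωB97M-V/def2-TZVP//B3LYP-D3(BJ)/def2-SVP, in electronic energy in the gas phase, raises the barrier, counted from the separated molecules, by 8.3 kcal/mol.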